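In `O=[N+]([O-])/[CH:4]=[CH:9]\[CH:3]=[CH:7]/[CH:6]=[C:1]=O>>O=[N+]([O-])[C@@H:4]1[C:1](=O)[CH:6]=[CH:7][CH:3]=[CH:9]1`, a nitro group and one hydrogen sit on C4, which ends the open carbon chain at one side, while C1, at the other side, is the central carbon of a ketene, double-bonded to oxygen and to C6. As drawn, from left to right, this step is a six-electron ring closure of a dienylketene to a cyclohexa-2,4-dienone. The reactant is a chain of six carbons, with double bonds drawn between C4 and C9, between C3 and C7, and between C6 and C1; the double bond between C3 and C7 is drawn with C9 and C6 cis to each other. The product is a six-membered carbocycle with a ketone at C1. C1-C4 forms and closes this ring. C1-C6, C7-C3 and C9-C4 each drop to a single bond. C6-C7 and C3-C9 each rise to a double bond. In the product, the carbonyl carbon C1 is bonded to C4, and C4 bears the nitro group, one hydrogen, C1 and C9, with one configuration drawn at this centre.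

No structure was relaxed in a solvent model: each such model acts on the gas-phase geometries as they are; a barrier is counted from the minimum at the reactant end of the path; one level serves throughout, B3LYP-D3(BJ)/def2-SVP, and the energies are electronic. This step's barrier stands at 12.7 kcal/mol in the gas phase and at 12.6 kcal/mol in a conductor-like polarizable continuum model of toluene, and the shift is -0.1 kcal/mol. Across the 67 steps counted in this class, a median shift of -0.2 kcal/mol is found, and a span of -0.3 kcal/mol to -0.1 kcal/mol for eight of ten; this step is one of the counted; it lies at the upper edge of that span. If a further step of this class is in question, take 0.2 kcal/mol off its barrier in the gas phase to estimate the one in the conductor-like model of toluene, plus or minus 0.1 kcal/mol (so far does the span reach from its median); such a margin leaves the continuum model's own error aside. Carried out on this step, the rule gives 12.7 kcal/mol less 0.2 kcal/mol, that is 12.5 kcal/mol; computed in the conductor-like model of toluene, the barrier is 12.6 kcal/mol; the two lie 0.1 kcal/mol apart, inside the margin; with nothing taken off the gap would be the same, 0.1 kcal/mol.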